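The question: what barrier does this rearrangement of a seven-membered ring have at each of three levels of theory, and by how much do those levels differ on this one saddle point?

The structures as drawn are `C1[N:5]=[CH:1][CH:9]=[C:7]=[N:3][CH2:8]1>>C1[N:5](/[CH:1]=[CH:9]\[C:7]#[N:3])[CH2:8]1`. The ring of the reactant has seven atoms. C8 is a methylene carbon on N3, and it is bonded to a second methylene carbon, which sits on N5. N5 is double-bonded to C1, C1 and C9 each bear one hydrogen, and C9 is double-bonded to C7, which is double-bonded to N3. In the product, N5 stands in a three-membered ring with both methylene carbons, and its chain through C1 and C9 ends in a cyano group.

C8-N5 forms and closes the three-membered ring, and C8-N3 breaks. C7-N3 rises to a triple bond, C9-C7 drops to a single bond, C1-C9 rises to a double bond, and N5-C1 drops to a single bond. At the saddle point the reacting atoms form a ring of six atoms.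

The saddle point and the minima on both sides were optimised at B3LYP-D3(BJ)/def2-SVP; M06-2X/def2-TZVP and ωB97M-V/def2-TZVP are single points on those geometries. How high is the barrier at each level, and how far does each single-point level stand from the level of the geometries?

Unless something else is named, an energy here is an electronic energy at B3LYP-D3(BJ)/def2-SVP in the gas phase, and a barrier is counted from the minimum at the reactant end of the path. For this rearrangement the calculation gives a 54.8 kcal/mol barrier in electronic energy above the minimum at the reactant end of the path at B3LYP-D3(BJ)/def2-SVP in the gas phase. A single point on the same structures yields a 59.2 kcal/mol barrier in electronic energy above the minimum at the reactant end of the path at M06-2X/def2-TZVP//B3LYP-D3(BJ)/def2-SVP in the gas phase. The remaining level yields a 58.2 kcal/mol barrier in electronic energy above the minimum at the reactant end of the path at ωB97M-V/def2-TZVP//B3LYP-D3(BJ)/def2-SVP in the gas phase.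

Now the two ends of the path. The step as a whole comes to a reaction energy of -14.7 kcal/mol in electronic energy between the minima at the two ends of the path at B3LYP-D3(BJ)/def2-SVP in the gas phase. The next single point yields a reaction energy of -19.9 kcal/mol in electronic energy between the minima at the two ends of the path at M06-2X/def2-TZVP//B3LYP-D3(BJ)/def2-SVP in the gas phase. The remaining one yields a reaction energy of -17.4 kcal/mol in electronic energy between the minima at the two ends of the path at ωB97M-V/def2-TZVP//B3LYP-D3(BJ)/def2-SVP in the gas phase.

What separates the barriers, level by level? Taking the levels in the same order, in electronic energy in the gas phase, the change from B3LYP-D3(BJ)/def2-SVP to M06-2X/def2-TZVP//B3LYP-D3(BJ)/def2-SVP raises the barrier, counted from the minimum at the reactant end of the path, by 4.4 kcal/mol. For the remaining level, in electronic energy in the gas phase, the change from B3LYP-D3(BJ)/def2-SVP to ωB97M-V/def2-TZVP//B3LYP-D3(BJ)/def2-SVP raises the barrier, counted from the minimum at the reactant end of the path, by 3.4 kcal/mol.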